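The problem as it is set. Given the step `C/[C:9]([C:5](O)(O)[CH:8]=O)=[CH:1]\O>>C[C:9](=[C:5](O)O)[C@@H:1](O)[CH:8]=O`, how high is the barrier, and where does the transition state stand between the two sides? The convention comes with the question: what follows is electronic energy at B3LYP-D3/TZVP in the gas phase wherever nothing else is named, with each barrier counted from the reactant as the data set optimised it on its own. The energies are the RGD1 data set's own, at B3LYP-D3/TZVP; the set assigned the saddle point to this reaction with a trained classifier and reports no path followed from it at a DFT level; bond orders and charges are ours, at B3LYP-D3(BJ)/def2-SVP on the data set's geometries. The data set lists this step in the opposite direction: the side told here as the reactant is the one that it lists as the product, and the barrier told here is counted from the data set's own energies of the saddle point and of that side.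

I read the structures before anything else. The reactant is `C/[C:9](=[CH:1]\O)[C:5](O)(O)[CH:8]=O`. C9 carries a methyl group, holds a double bond to C1 and a single bond to C5. C1 bears a hydroxyl group. C5 bears two hydroxyl groups and the formyl carbon C8. The product is `C[C:9](=[C:5](O)O)[C@@H:1](O)[CH:8]=O`. There the formyl carbon is bonded to C1, and the double bond stands between C9 and C5. I commit to the bookkeeping. C5-C8 breaks. C1-C8 forms. C1-C9 drops to a single bond. C5-C9 rises to a double bond. All bonds to hydrogen are the same on both sides. The formyl group has changed places across a three-carbon unit, so C8, C5, C9 and C1 make a ring of four atoms at the saddle point.

Next question: what does such a saddle point cost, and how does it look? I take a forecast made from the structures alone. The forecaster reasoned, mistakenly, that the hydroxyl oxygen on C1 would make C1 the attacking end toward the carbonyl carbon C8; in an enol the nucleophilic end is the far carbon, here C9. It reasoned that the two hydroxyl groups on C5 should steady the new double bond as C5-C8 stretches. The forecaster thought that an acyl carbon could take up electron density while it bridges, so the barrier should be below that of a plain alkyl shift. It also expected a price for the small ring with two partial bonds and for the loss of the enol conjugation. On geometry, the forecaster pictured both partial bonds as long. It expected the breaking bond to be the shorter of the two, because it judged C5 the better partner for the bridging carbon.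

Now the geometry. The calculation gives C5-C8 at 1.86 Å and C1-C8 at 1.88 Å at the transition state. On the breaking bond: the forecast of 2.08 Å for C5-C8 is 0.22 Å longer than the calculated value. On the forming bond: the forecast of 2.25 Å for C1-C8 is 0.37 Å longer than the calculated value.

How far has each bond changed? I need a definition before I go on: the charges are IAO charges and the bond orders are of Wiberg's kind, in the IAO basis, at B3LYP-D3(BJ)/def2-SVP on the data set's geometries. The calculation gives C5-C8 with a bond order of 0.53 at the transition state and C1-C8 with a bond order of 0.54. The two bonds of the carbon frame come out as C1-C9 with a bond order of 1.20 and C5-C9 with a bond order of 1.11. On the shares of change: C5-C8 has made 44% of its change in bond order, and C1-C8 has made 55% of its change in bond order. For the pair, on average the two forming and breaking bonds stand at 49% of their change in bond order. That answers the question of position: the transition state is central.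

Where does the charge stand in the ring? The calculation gives a charge of 0.15 e on C8 at the transition state, a charge of 0.02 e on C1 and a charge of 0.36 e on C5.

Now the height. The calculation gives a barrier in electronic energy at B3LYP-D3/TZVP in the gas phase (above the reactant as the data set optimised it on its own) that comes to 53.7 kcal/mol. On the barrier: the blind forecast of 29.0 kcal/mol for the barrier in electronic energy at B3LYP-D3/TZVP in the gas phase (above the reactant as the data set optimised it on its own) lies 24.7 kcal/mol under the calculated value.

I want the other two energies to close the picture. Between the two sides the calculation gives a reaction energy in electronic energy at B3LYP-D3/TZVP in the gas phase (between the molecules of the two sides, each as the data set optimised it on its own) that comes to -8.9 kcal/mol. For the way back it gives a reverse barrier in electronic energy at B3LYP-D3/TZVP in the gas phase (above the product as the data set optimised it on its own) that comes to 62.6 kcal/mol.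

In short: a barrier of 53.7 kcal/mol in electronic energy at B3LYP-D3/TZVP in the gas phase (above the reactant as the data set optimised it on its own); a central transition state.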